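How do I work through this step from the drawing, and how high is its barrier?

Let us read the drawing together: `c1(nc(n2c(ncc2)c1)N(c1c(C(=O)NCC)cccn1)[C:1]([O:5][C:4]([CH3:9])(C)C)=[O:7])-c1ccccc1>>[OH:7][C:1](=[O:5])N(c1c(C(=O)NCC)cccn1)c1n2ccnc2cc(-c2ccccc2)n1.C[C:4](C)=[CH2:9]`. On the left, C1 is a carbonyl carbon. It bears the double-bonded O7, the single-bonded O5 and a nitrogen, and that nitrogen carries a pyridine ring and a fused ring system. O5 is bonded to C4, which carries two methyl groups and a third methyl carbon, C9. One hydrogen on C9 is named H9.

Comparing the two sides, O7-H9 forms, while O5-C4 and C9-H9 break. C1-O7 falls to a single bond, C1-O5 becomes a double bond, and C4-C9 turns into a double bond.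

In kind, the step is a loss of isobutene from a tert-butyl carbamate.

What would one predict from these groups? The forecaster thought the electron-poor rings on the nitrogen would keep its lone pair from donating into the carbonyl. That should make the carbamate a better leaving group and O7 less basic. The forecaster judged that the two effects would partly cancel and would leave a small net lowering of the barrier beside simple tert-butyl carbamates. The forecaster reasoned that the methyl groups on C4 should stabilise a positive charge there. It expected O5-C4 to be stretched far at the transition state. It expected H9 to sit between C9 and O7 with the O7-H9 bond long.

Now the distances. Take the two bonds that break: in the calculation they measure an O5-C4 distance of 1.47 Å at the path's start and a C9-H9 distance of 1.09 Å at the path's start. The bond that forms comes to an O7-H9 distance of 0.98 Å in the path's last minimum. The saddle point shows an O7-H9 length of 1.42 Å and O5-C4 at 2.29 Å and C9-H9 at 1.24 Å. The guess of 2.35 Å for O5-C4 proved 0.06 Å too long. The hydrogen comes next: the forecast of 1.30 Å for O7-H9 came out 0.12 Å too short.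

Lengths are one view of the saddle point, and bond orders give another. Wiberg bond orders come from GFN2-xTB. The three bonds that form or break carry a bond order of 0.26 for O7-H9 in the transition structure, a bond order of 0.14 for O5-C4 and a bond order of 0.54 for C9-H9. Beside these stand a bond order of 1.37 for C1-O7, a bond order of 1.52 for C1-O5 and a bond order of 1.39 for C4-C9.

Now the height of the step. Gas-phase electronic energy is meant, measured from the minimum at the start of the path. OrbMol v2 (a neural network potential) produced both energies and geometries. The potential approximates ωB97M-V with def2-TZVPD. A small network trained on similar steps at the potential's target DFT level corrected each electronic energy. For this step the computation gives a barrier of 39.2 kcal/mol. The blind forecast of 39.0 kcal/mol for the barrier lay 0.2 kcal/mol too low. The step as drawn carries a 13.2 kcal/mol reaction energy from start to end of the path, where the products remain together as one complex. A single starting conformer stands behind the barrier. The electronic energies contain no zero-point energy, while a hydrogen moves in this step.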